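Reading the drawing `CC(C)(C)[CH:8]=[N+:5]=[N-:1].CS[CH:7]=[CH2:6]>>CS[C@H:7]1[C@@H:8](C(C)(C)C)[N:5]=[N:1][CH2:6]1`: a tert-butyl group sits on C8 of the diazo compound, and a methylthio group sits on C7 of the alkene.

The step drawn here, read from left to right, is a 1,3-dipolar cycloaddition of a diazo compound to an alkene.

Left side, first molecule: `CC(C)(C)[CH:8]=[N+:5]=[N-:1]`, a chain of C8, N5 and N1, with a plus charge drawn on N5 and a minus charge on N1; C8 carries one hydrogen beside its tert-butyl group. Second molecule: `[CH2:6]=[CH:7]SC`, methyl vinyl sulfide, where sulfur links C7 to a methyl group, C7 carries one hydrogen, and C6 is the methylene end of the carbon-carbon double bond. Right side: a single molecule, `CS[C@@H:7]1[CH2:6][N:1]=[N:5][C@@H:8]1C(C)(C)C`, a five-membered ring with a nitrogen-nitrogen double bond and no formal charge. Two bonds form: C8-C7 joins the diazo carbon to the sulfur-bearing carbon, and N1-C6 joins the terminal nitrogen to the methylene end. No atom leaves either molecule. C8-N5 drops to a single bond, and C7-C6 drops to a single bond. In the ring, C8 and C7 are neighbours, and each is drawn with a defined configuration.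

One set of geometries, optimised at B3LYP-D3(BJ)/def2-SVP, serves both levels; a reaction energy is the difference between the separate, relaxed molecules of the two sides; all energies are electronic energies in the gas phase.

This step's reaction energy reads -21.0 kcal/mol at B3LYP/def2-SVP and -31.4 kcal/mol at B3LYP-D3(BJ)/def2-SVP: the reaction energy shifts by -10.4 kcal/mol.

For this class (719 counted steps), the same change of level shifts the reaction energy by -7.8 kcal/mol in the median, by -9.7 kcal/mol to -6.3 kcal/mol in eight of ten; this step is among those counted and lies under that span.

For a further step of this class, its reaction energy at B3LYP/def2-SVP less 7.8 kcal/mol stands for the one at B3LYP-D3(BJ)/def2-SVP; the margin is 1.9 kcal/mol, that span's farthest reach from its median; such a margin covers the move from one level to the other and says nothing of the error left at the second.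

Worked on this step, -21.0 kcal/mol less 7.8 kcal/mol makes -28.8 kcal/mol; the value computed at B3LYP-D3(BJ)/def2-SVP is -31.4 kcal/mol; 2.6 kcal/mol apart, outside the margin.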